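Start with what sits on the reacting atoms in `COc1cccc(/[N:6]=[CH:7]/[N:5](C)[C:4](C)=O)c1>>COc1cccc([N:6](/[CH:7]=[N:5]/C)[C:4](C)=O)c1`: an acetyl group and a methyl group on one nitrogen, an aryl ring on the other, and a single hydrogen on the carbon between them. As drawn, from left to right, this step is a 1,3-shift of an acyl group between the two nitrogens of an amidine.

The reactant carries no hydrogen on either nitrogen. N6 is the imine-type nitrogen: it bears the aryl ring and has a double bond to C7. That ring is a six-membered benzene ring with a methoxy group meta to the ring carbon bonded to N6. C7 bears its hydrogen and links N6 to N5. N5 is the amide-type nitrogen, with three single bonds: to C7, to its methyl group and to C4. C4 is the carbonyl carbon of the acetyl group, bearing its oxygen and its own methyl group. Following the chain from C4, the path runs through N5 and C7 to N6, so C4 and N6 are three bonds apart in the drawing.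

The C4-N5 bond breaks and the C4-N6 bond forms in the same step, and C4 keeps its oxygen and its methyl group as it passes from one nitrogen to the other. N5-C7 rises to a double bond, and C7-N6 drops to a single bond. The methoxy group and the bonds of the aryl ring take no part in the change as drawn. In the product, N6 is the amide-type nitrogen, bearing the aryl ring, the acetyl group and C7, while N5 is the imine-type nitrogen, bearing its methyl group and a double bond to C7.

Geometries from B3LYP-D3(BJ)/def2-SVP; on them electronic energies in the gas phase, barriers from the reactant at its lowest located minimum. At M06-2X/def2-TZVP this step's barrier is 42.4 kcal/mol, at ωB97M-V/def2-TZVP 40.7 kcal/mol: a move by -1.7 kcal/mol. Over 49 steps of the class, computed alike, that change has a median of -1.7 kcal/mol; its middle eight tenths run from -2.0 kcal/mol to -1.3 kcal/mol: this step lies inside that span. Add the class's median to a barrier at M06-2X/def2-TZVP: in eight of ten or more of these steps the sum lay within 0.4 kcal/mol of the barrier at ωB97M-V/def2-TZVP; on a next step of the class allow for as much. For this step too the sum came within the allowance: 40.7 kcal/mol, 0.0 kcal/mol from its barrier at ωB97M-V/def2-TZVP; without the median added the miss is 1.7 kcal/mol; this step is itself among the 49 steps counted.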